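`C/[CH:1]=[N:3]\[N:9](C)[C:6](=O)O`

A methyl group and a carboxyl group sit on N9, and its neighbour N3 carries the ethylidene carbon C1, in the step drawn as `C/[CH:1]=[N:3]\[N:9](C)[C:6](=O)O>>C/[CH:1]=[N+:3](/[C:6](=O)O)[N-:9]C`. The steps of its class are taken from two public data sets and computed anew: those in which the same pattern of bonds between the same elements forms, breaks and changes in order. The reactant is a hydrazone of acetaldehyde, with no formal charge on any atom. C1 bears a methyl group and one hydrogen and is double-bonded to N3. N3 has two neighbours as drawn, C1 and N9, and carries no further substituent. N9 has three neighbours: N3, a methyl group and C6. C6 is the carbon of a carbamic acid group, with a doubly bonded oxygen and a hydroxyl group, and its bond to N9 is the one link between that group and the rest of the molecule. Across C1-N3 the drawn geometry places the methyl group of C1 and N9 on the same side. One bond forms and one breaks: N9-C6 breaks and C6-N3 forms, so the carboxyl group leaves N9 and arrives on the neighbouring nitrogen, with its oxygens and its hydrogen untouched. The methyl group stays on N9, and the single bond between the two nitrogens stays in place. C1-N3 is drawn double on both sides. What is new in the product is the C6-N3 bond and a pair of formal charges: N3 now bears C1, N9 and C6 with a positive charge, and N9, left with N3 and its methyl group, bears a negative charge. C6 stands across the double bond from the methyl group of C1. The molecule as a whole stays neutral. Counted from the minimum at the reactant end of the path: electronic energies, gas phase, geometries from B3LYP-D3(BJ)/def2-SVP throughout. This step's barrier reads 54.6 kcal/mol at B3LYP/def2-SVP and 54.9 kcal/mol at B3LYP-D3(BJ)/def2-SVP, a move by +0.3 kcal/mol. Of its class 59 steps are computed alike: for them that move has a median of +0.3 kcal/mol, and eight of ten lie between -0.6 kcal/mol and +0.7 kcal/mol: this step lies inside that span. The class's median move, +0.3 kcal/mol, is small: what counts on a next step of this class computed alike is the allowance: the barrier at B3LYP/def2-SVP with the median added came within 0.9 kcal/mol of the barrier at B3LYP-D3(BJ)/def2-SVP in eight of ten or more of these steps. For this step too the sum came within the allowance: 54.9 kcal/mol, 0.0 kcal/mol from its barrier at B3LYP-D3(BJ)/def2-SVP; with nothing added the two barriers lie 0.3 kcal/mol apart; this step is one of the 59 steps counted.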